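Student: How close can somebody come to this cycloaddition's barrier and transition state from the drawn structures alone?

Let us start with what the forecaster could see. It had the two drawn reactants, the drawn product, the list of bonds that change, and the method that was going to be used. It had no energy, no length and no bond order. For naming, partner A is `[CH2:7]=[N+:9](C)[N-:8]C(=O)OC`, which bears C7, N8 and N9, and partner B is `C[C:6]#[C:2]OC`, which bears C2 and C6. In the drawing of partner A, the methylene carbon C7 is doubly bonded to the positively charged N9, which carries a methyl group, and N9 is bonded to the negatively charged N8, which carries the methyl ester group. In partner B, C2 bears the methoxy group and C6 the methyl group, and a triple bond joins them. The product is a five-membered ring. To reach it, C7-C2 forms and N8-C6 forms, while C7-N9 drops to a single bond and the triple bond of the alkyne becomes a double bond.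

From that, the forecaster reasoned that the ester group would pull the empty orbital of the dipole down and that the methoxy group would push the filled orbital of the alkyne up. It expected the alkyne to be the giving partner. The forecaster thought that the filled orbital of the alkyne would weigh on C6 and the empty orbital of the dipole on C7. The orientation at hand joins C7 to C2, so the forecaster judged that the strongest pairing would go unused. It therefore expected the climb to cost something extra, yet it thought both partners should be reactive enough to keep that cost in check. For the geometry, the forecaster reasoned that the weak charge matching should leave the two new contacts not very different in length. It expected the carbon-carbon contact to be the tighter one, since it thought the ester group would dull N8. Both lengths should lie in the usual range for additions to alkynes, and the transition state was expected to sit in the middle of the path.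

Now to the computed geometry. The optimised saddle point has C7-C2 measuring 2.17 Å at the transition state. On this contact, the forecast of 2.25 Å for C7-C2 was 0.08 Å too long, which counts as a hit. The other new contact appears with N8-C6 measuring 2.50 Å. The forecast of 2.45 Å for N8-C6 was 0.05 Å too short, which counts as a hit. Even so, the two contacts differ more in length than the forecaster expected.

A length alone leaves open how much bonding is there, and for that a convention is needed: by bond order is meant the Wiberg bond order in the IAO basis, by charge the IAO charge, at B3LYP-D3(BJ)/def2-SVP. In these terms, C7-C2 has covered 30% of the way to its product bond order at the transition state, and N8-C6 has covered 18% of the way to its product bond order. Looking at both at once, on average the two forming bonds stand at 24% of their change in bond order. Regarding the place of the saddle point on the path, the blind forecast that the transition state would be central does not hold: this is an early transition state.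

The energy remains, and here too a convention comes before the number: unless something else is named, an energy here is an electronic energy at ωB97M-V/def2-TZVP on geometries from B3LYP-D3(BJ)/def2-SVP in the gas phase, and a barrier is counted from the complex of the two partners. The whole step comes with a reaction energy of -62.2 kcal/mol in electronic energy between the minima at the two ends of the path at ωB97M-V/def2-TZVP//B3LYP-D3(BJ)/def2-SVP in the gas phase. For the climb to the saddle point the calculation finds a barrier in electronic energy above the complex of the two partners at ωB97M-V/def2-TZVP//B3LYP-D3(BJ)/def2-SVP in the gas phase that comes to 14.1 kcal/mol. As for the height, the blind forecast of 15.0 kcal/mol for the barrier in electronic energy above the complex of the two partners at ωB97M-V/def2-TZVP//B3LYP-D3(BJ)/def2-SVP in the gas phase was 0.9 kcal/mol too high, which counts as a hit.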